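Bonds to make and break, read off `c1cc([C:5]([CH:2]=[CH2:6])=[N+:8]=[N-:7])co1>>c1cc([C:5]2=[CH:2][CH2:6][N:7]=[N:8]2)co1`: C6-N7 is the new bond, and no two atoms joined on the left come apart on the right. As drawn, from left to right, this step is a 1,5-electrocyclisation of a vinyldiazo compound to a 3H-pyrazole.

The reacting part of the left-hand molecule is an open chain. C5 is the hub: it carries the diazo unit, with N8 bonded to it and N7 at the end, and the vinyl unit, in which C2 is double-bonded to the methylene end C6. As drawn, N8 bears a plus charge and N7 a minus charge. The right-hand molecule has no formal charges and holds a five-membered ring with two neighbouring nitrogens. Closing C6-N7 joins the two ends of the chain, and the ring runs through C5, C2, C6, N7 and N8. C2-C5 rises to a double bond. C6-C2 drops to a single bond. The carbon-nitrogen link at C5 is double on the left and single on the right. The one substituent at the reacting atoms is the furan ring on C5, bonded through a ring carbon that has no bond to the ring oxygen; C2 and C6 carry hydrogens alone.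

A single level serves throughout, B3LYP-D3(BJ)/def2-SVP in the gas phase, for geometries and harmonic frequencies too; a reaction energy here is the product side's energy less the reactant side's, taken between the reactant and the product, each at its lowest located minimum; in this class one molecule becomes another; free energies are for ideal gases at 298.15 K, each species at 1 atm. For this step the calculation gives a reaction energy of -10.1 kcal/mol in electronic energy and of -7.0 kcal/mol in free energy: its correction is +3.1 kcal/mol. The correction splits into +0.5 kcal/mol from zero-point energy and thermal enthalpy and +2.6 kcal/mol from the entropy term. Across all classes, over 14,077 computed steps in which one molecule becomes another (none larger than 26 non-hydrogen atoms), the median of the corrections is 0.0 kcal/mol and four in five fall between -1.7 kcal/mol and +2.8 kcal/mol; where no class is known, nothing is added to the electronic reaction energy; keep a margin of 2.8 kcal/mol. For the 97 steps counted in this class alone the correction has a median of +1.8 kcal/mol and spans +1.0 kcal/mol to +2.4 kcal/mol in four cases of five; the step told here stands over that range. With the class known, add 1.8 kcal/mol to a further step's electronic reaction energy to get the one in free energy, with a margin of 0.8 kcal/mol, as far as that range reaches from the median; the margins told here describe the correction's spread, not the reaction energy's accuracy. Worked on this step, the rule by the count of molecules keeps -10.1 kcal/mol; computed: -7.0 kcal/mol; 3.1 kcal/mol apart, outside the count's margin of 2.8 kcal/mol. The class's rule yields -10.1 kcal/mol plus 1.8 kcal/mol, that is -8.3 kcal/mol, and leaves 1.3 kcal/mol to the computed -7.0 kcal/mol: outside the class's margin of 0.8 kcal/mol; of the two the class's rule lands nearer. B3LYP-D3(BJ)/def2-SVP puts this step's electronic reaction energy too high: on the same geometries ωB97M-V/def2-TZVP gives -17.1 kcal/mol.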